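How high is the barrier of `CC[CH:5]=[N+:4]=[N-:2].FC(F)[C:9]#[CH:3]>>CC[C@H:5]1[N:4]=[N:2][C:9](C(F)F)=[CH:3]1`, and what does its transition state look like?

Seeing only these structures, the forecaster thought that the terminal carbon C5 of the diazo compound would carry the most electron density, and that the ethyl group would make it a little more nucleophilic. As drawn, from left to right, this step is a 1,3-dipolar cycloaddition of a diazo compound to an alkyne. Partner A is `CC[CH:5]=[N+:4]=[N-:2]`, which bears N2, N4 and C5, and partner B is `[CH:3]#[C:9]C(F)F`, which bears C3 and C9. C5 bears the ethyl group, C9 bears the difluoromethyl group, and C3 bears a hydrogen. The bonds C5-C3 and N2-C9 form, and with them a ring of five atoms closes.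

Now follow the forecast a little further. The forecaster reasoned that the difluoromethyl group would pull electron density inductively and leave C3 the more electrophilic alkyne carbon. It concluded that the strongest orbital interaction should run between C5 and C3. It expected N2-C9 to trail, since N2 should be the less nucleophilic end and C9 should be disfavoured by its substituent. So C5-C3 should be the shorter forming bond at the transition state, and N2-C9 should be clearly the longer. The forecaster reasoned that the high-lying occupied orbital of partner A should pair well with the low-lying vacant orbital of partner B. It thought that the linear alkyne would pay little for distortion, and that both effects would hold the barrier down. The forecaster expected an early transition state, since both forming bonds should still be long.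

Let us now open the calculation and take one thing at a time. It locates a saddle point with a single imaginary frequency of 405i cm-1, and along the path the bonds change in one stage. Start with the carbon-carbon bond: the optimised structure has C5-C3 at 2.23 Å at the transition state. The forecast of 2.15 Å for C5-C3 proved 0.08 Å too short, which counts as a hit. Then comes the nitrogen-carbon bond, with N2-C9 at 2.40 Å. The forecast of 2.55 Å for N2-C9 proved 0.15 Å too long, which counts as a hit. For scale, the path ends with C5-C3 at 1.49 Å at the product end of the path and N2-C9 at 1.43 Å.

Lengths are one measure, and bond orders are another. The charges are IAO charges and the bond orders are of Wiberg's kind, in the IAO basis, at B3LYP-D3(BJ)/def2-SVP. For the forming bonds the calculation finds a C5-C3 bond order of 0.30 at the transition state and an N2-C9 bond order of 0.21. Inside the partners, the saddle point carries a C5-N4 bond order of 1.31, a C3-C9 bond order of 2.58 and an N4-N2 bond order of 2.31. C5-C3 has made 30% of its change in bond order, and N2-C9 has made 19% of its change in bond order. On average the two forming bonds stand at 24% of their change in bond order, and the saddle point has a synchronicity of 0.78 at the transition state. The blind forecast that the transition state would be early holds: the transition state is early.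

Now the frontier orbitals. The calculation places the HOMO of partner A at -5.7 eV at B3LYP-D3(BJ)/def2-SVP and the LUMO of partner B at -0.1 eV at B3LYP-D3(BJ)/def2-SVP. The gap from the HOMO of partner A to the LUMO of partner B at B3LYP-D3(BJ)/def2-SVP, 5.6 eV, is smaller than the gap from the HOMO of partner B to the LUMO of partner A at B3LYP-D3(BJ)/def2-SVP, 7.3 eV. Turning to charge, partner A has given up 0.15 e of charge at the transition state, and partner B has taken up 0.15 e of charge at the transition state.

That leaves the energy, which you asked about at the start. What follows is electronic energy at ωB97M-V/def2-TZVP on geometries from B3LYP-D3(BJ)/def2-SVP in the gas phase, with each barrier counted from the complex of the two partners, wherever nothing else is named. For the step as a whole, the calculation gives a reaction energy of -58.8 kcal/mol in electronic energy between the minima at the two ends of the path at ωB97M-V/def2-TZVP//B3LYP-D3(BJ)/def2-SVP in the gas phase. Keeping the structures of the saddle point and of the minima on both sides as B3LYP-D3(BJ)/def2-SVP gave them, the barrier in electronic energy above the complex of the two partners in the gas phase is 12.7 kcal/mol at B3LYP-D3(BJ)/def2-SVP, 12.6 kcal/mol at B3LYP-D3(BJ)/def2-TZVP, 13.8 kcal/mol at M06-2X/6-311+G(d,p), 13.6 kcal/mol at M06-2X/6-31G(d) and 13.8 kcal/mol at ωB97M-V/def2-TZVP. The blind forecast of 12.0 kcal/mol for the barrier in electronic energy above the complex of the two partners at ωB97M-V/def2-TZVP//B3LYP-D3(BJ)/def2-SVP in the gas phase proved 1.8 kcal/mol too low, which counts as a hit.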